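The isopropoxy member is drawn as `CC(C)O[C-:4]([CH:8]=[CH2:1])[N+:6]#[C:2]C>>CC(C)O[C:4]1=[CH:8][CH2:1][C:2](C)=[N:6]1`, the methoxy member as `CO[C-:4]([CH:8]=[CH2:1])[N+:6]#[C:2]C>>CO[C:4]1=[CH:8][CH2:1][C:2](C)=[N:6]1`. The two reactions shown share their class: either one, taken from left to right as drawn, is a 1,5-electrocyclisation of a C-vinyl nitrile ylide.

The single change between the two structures lies on C4: the isopropoxy member carries an isopropoxy group there, the methoxy member a methoxy group. On the left-hand side of each reaction stands an open chain with formal charges: C4 bears the negative charge, N6 the positive one. C4 is bonded to the oxygen of the group, to N6 and to C8; C8 is double-bonded to the terminal methylene carbon C1; N6 is triple-bonded to C2, which carries a methyl group. On the right-hand side stands a five-membered ring with no formal charge. The ring runs C4, C8, C1, C2, N6. The new bond is C2-C1, and it closes the ring. C8-C1 drops to a single bond, and C4-C8 rises to a double bond. The carbon-nitrogen triple bond of the left-hand side is a carbon-nitrogen double bond on the right-hand side. No bond breaks. On each side the group stands on C4, an end of C4-C8, and C4 is no end of the new bond C2-C1. Inside the group, the oxygen carries a methyl carbon in the methoxy member and a carbon with two methyl groups in the isopropoxy member.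

The structures of reactants and products were optimised once, at B3LYP-D3(BJ)/def2-SVP, and both levels use them; the four reaction energies are electronic energies, computed for the gas phase; a difference of 1.0 kcal/mol or less is too close to call; above that, the lower reaction energy is the more negative or less positive one; for both members the reaction energy is taken between the reactant and the product, each at its lowest located minimum, right-hand side less left-hand side. The isopropoxy member has a reaction energy of -45.1 kcal/mol at B3LYP-D3(BJ)/def2-SVP, the methoxy member one of -45.8 kcal/mol; the two differ by 0.7 kcal/mol: too close to call. At B3LYP-D3(BJ)/def2-TZVP, -43.3 kcal/mol is computed as the reaction energy of the isopropoxy member, -44.8 kcal/mol as that of the methoxy member: a difference of 1.5 kcal/mol, and the methoxy member lies lower. The methoxy member's reaction energy less the isopropoxy member's equals the energy of an exchange on paper, in which the methoxy member's reaction runs forwards and the isopropoxy member's backwards. The shifts from B3LYP-D3(BJ)/def2-SVP to B3LYP-D3(BJ)/def2-TZVP are +1.8 kcal/mol (the isopropoxy member) and +1.0 kcal/mol (the methoxy member); the difference was -0.7 kcal/mol and becomes -1.5 kcal/mol: a change of 0.8 kcal/mol. The count for this class covers 121 pairs built from 108 reactions: the median sizes are 1.3 kcal/mol for the shift of a reaction energy and 0.2 kcal/mol for the change of a difference; in eight pairs out of ten the change stays at 0.6 kcal/mol or less; a lower member can be named at B3LYP-D3(BJ)/def2-SVP in 82 pairs: at B3LYP-D3(BJ)/def2-TZVP the same member is lower in 80, the other in none, and the call is too close in 2; this pair is one of the pairs counted for the class. In the case of one more pair from this class, the difference at B3LYP-D3(BJ)/def2-TZVP can be put equal to the one at B3LYP-D3(BJ)/def2-SVP, a rule that is off by 0.6 kcal/mol or less eight times out of ten; the lower member stays the lower in 80 of 82 pairs that can be ranked; single reaction energies are shifted at least twice as much, 1.3 kcal/mol against 0.2 kcal/mol in the median; what is measured is the change of level, not the error of either level. Carried over unchanged, this pair's difference would be off by 0.8 kcal/mol, outside the 0.6 kcal/mol allowed; the call is too close at B3LYP-D3(BJ)/def2-SVP; at B3LYP-D3(BJ)/def2-TZVP the lower reaction energy belongs to the methoxy member.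

How often such an estimate holds was counted on some computed cases of the class; for further cases it may hold less often.

The reaction energies are better taken from ωB97M-V/def2-TZVP, which on the same geometries gives -52.6 kcal/mol for the isopropoxy member and -54.4 kcal/mol for the methoxy member.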